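`C/[CH:7]=[CH:1]/N.N[CH:9]=[O:8]`

Student: If a paper quotes a barrier for this ring closure, how much does that number depend on the level it was taken at?

Tutor: Let us look at the bonds before any number. Two bonds have to be made, C7-C9 forms and C1-O8 forms. In the enamine `C/[CH:7]=[CH:1]/N` the atoms C7 and C1 are joined by a double bond; C7 carries the methyl group and C1 the amino group. In the amide `N[CH:9]=[O:8]` the carbon C9, which bears its own amino group, is doubly bonded to O8. As the new bonds are made, C1-C7 drops to a single bond, and C9-O8 drops to a single bond as well. The product `C[CH:7]1[CH:9](N)[O:8][CH:1]1N` holds all four atoms in one ring with O8 between C9 and C1. At the saddle point the reacting atoms C7, C9, O8 and C1 form a ring of four atoms.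

So much can be read from the drawings. How high is the climb to that saddle point? And how does the answer move when the same structures are handed to another functional or another basis set? To speak of energies we need a convention: barriers are counted from the separated molecules; unless something else is named they are given in electronic energy, in the gas phase, at B3LYP-D3(BJ)/def2-SVP. That is also the level at which the saddle point and the minima beside it were optimised; every other level is a single point on those structures.

For the geometry's own level the calculation gives a 40.6 kcal/mol barrier in electronic energy above the separated molecules at B3LYP-D3(BJ)/def2-SVP in the gas phase. What happens when the same functional is used in the same basis set but the dispersion term is left off? Then the calculation gives a 45.7 kcal/mol barrier in electronic energy above the separated molecules at B3LYP/def2-SVP//B3LYP-D3(BJ)/def2-SVP in the gas phase. Seen from the other side, at B3LYP-D3(BJ)/def2-SVP, in electronic energy, the D3(BJ) dispersion term lowers the barrier, counted from the separated molecules, by 5.1 kcal/mol.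

Now change the functional and the basis set. The next level yields a 42.0 kcal/mol barrier in electronic energy above the separated molecules at M06-2X/def2-TZVP//B3LYP-D3(BJ)/def2-SVP in the gas phase. Against the starting level, going from B3LYP-D3(BJ)/def2-SVP to M06-2X/def2-TZVP//B3LYP-D3(BJ)/def2-SVP, in electronic energy in the gas phase, raises the barrier, counted from the separated molecules, by 1.4 kcal/mol.

One functional remains, in that same basis set. Here the calculation gives a 40.4 kcal/mol barrier in electronic energy above the separated molecules at ωB97M-V/def2-TZVP//B3LYP-D3(BJ)/def2-SVP in the gas phase. For this last comparison, going from B3LYP-D3(BJ)/def2-SVP to ωB97M-V/def2-TZVP//B3LYP-D3(BJ)/def2-SVP, in electronic energy in the gas phase, moves the barrier, counted from the separated molecules, by 0.2 kcal/mol, which counts as about the same.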